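The groups on the reacting atoms come first, and they stand in `CC[N+:9](=[CH2:7])[O-:4].C[C:2](C)=[CH:8]C(=O)C(F)(F)F>>CC[N:9]1[CH2:7][C:2](C)(C)[C@@H:8](C(=O)C(F)(F)F)[O:4]1`. N9 carries an ethyl group and is joined to the methylene carbon C7 and to O4. C2 carries two methyl groups, and its neighbour C8 carries the trifluoroacetyl group and one hydrogen.

The step drawn here, read from left to right, is a 1,3-dipolar cycloaddition of a nitrone to an alkene.

Which bonds change? C7-C2 forms and O4-C8 forms, and a five-membered ring closes. C7-N9 drops to a single bond, and so does C2-C8.

What should that cost and return? The forecaster reasoned that a pi bond of each partner would give way to new sigma bonds, and it expected a clearly exothermic step. It thought the quaternary carbon at C2 would raise the barrier and temper the energy released. The trifluoroacetyl group should lower the acceptor orbital of the alkene and speed the reaction. That gain should offset the cost at C2.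

How high is the barrier? The setting, unless another is named: electronic energy, ωB97M-V/def2-TZVP//B3LYP-D3(BJ)/def2-SVP, the gas phase, with a barrier measured from the separated molecules. The calculation finds a barrier that comes to 10.7 kcal/mol above the separated molecules, in electronic energy at ωB97M-V/def2-TZVP//B3LYP-D3(BJ)/def2-SVP in the gas phase. The blind forecast of 14.0 kcal/mol for the barrier in electronic energy above the separated molecules at ωB97M-V/def2-TZVP//B3LYP-D3(BJ)/def2-SVP in the gas phase was 3.3 kcal/mol too high.

What happens when the kind of energy changes? Zero-point energy brings a barrier that comes to 12.6 kcal/mol above the separated molecules, in electronic energy with zero-point energy at ωB97M-V/def2-TZVP//B3LYP-D3(BJ)/def2-SVP in the gas phase. Next comes a barrier that comes to 11.8 kcal/mol above the separated molecules, in enthalpy at ωB97M-V/def2-TZVP//B3LYP-D3(BJ)/def2-SVP in the gas phase. Free energy then brings a barrier that comes to 27.0 kcal/mol above the separated molecules, in free energy (harmonic, 1 atm) at ωB97M-V/def2-TZVP//B3LYP-D3(BJ)/def2-SVP in the gas phase. A different treatment of the vibrations brings a barrier that comes to 27.2 kcal/mol above the separated molecules, in free energy (low modes after Grimme, 1 atm) at ωB97M-V/def2-TZVP//B3LYP-D3(BJ)/def2-SVP in the gas phase. The standard state of a free energy for dissolved molecules is the reference at which they are counted, a fixed concentration in place of a fixed gas pressure. That reference brings a barrier that comes to 25.1 kcal/mol above the separated molecules, in free energy (harmonic, 1 M) at ωB97M-V/def2-TZVP//B3LYP-D3(BJ)/def2-SVP in the gas phase. On the other treatment of the vibrations, the same reference brings a barrier that comes to 25.3 kcal/mol above the separated molecules, in free energy (low modes after Grimme, 1 M) at ωB97M-V/def2-TZVP//B3LYP-D3(BJ)/def2-SVP in the gas phase.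

What do other levels say on the same structures? On the geometries optimised at B3LYP-D3(BJ)/def2-SVP, the saddle point's and those of the minima on both sides, the barrier in electronic energy above the separated molecules in the gas phase comes to 2.7 kcal/mol at B3LYP-D3(BJ)/def2-SVP, 7.7 kcal/mol at PBE0-D3(BJ)/def2-TZVP, 4.8 kcal/mol at ωB97X-D/def2-SVP and 10.7 kcal/mol at ωB97M-V/def2-TZVP. In the first comparison, with B3LYP-D3(BJ)/def2-SVP as the reference, PBE0-D3(BJ)/def2-TZVP//B3LYP-D3(BJ)/def2-SVP gives a barrier, counted from the separated molecules, that is 5.0 kcal/mol higher, in electronic energy in the gas phase. In the second, with B3LYP-D3(BJ)/def2-SVP as the reference, ωB97X-D/def2-SVP//B3LYP-D3(BJ)/def2-SVP gives a barrier, counted from the separated molecules, that is 2.1 kcal/mol higher, in electronic energy in the gas phase.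

And a solvent? Going from the gas phase to a conductor-like polarizable continuum model of acetonitrile at B3LYP-D3(BJ)/def2-SVP, in electronic energy, raises the barrier, counted from the separated molecules, by 2.0 kcal/mol, and going from the gas phase to the SMD (solvation model based on density) continuum model of acetonitrile at B3LYP-D3(BJ)/def2-SVP, in electronic energy, raises the barrier, counted from the separated molecules, by 1.1 kcal/mol. For the second solvent, going from the gas phase to a conductor-like polarizable continuum model of toluene at B3LYP-D3(BJ)/def2-SVP, in electronic energy, raises the barrier, counted from the separated molecules, by 1.2 kcal/mol, and going from the gas phase to the SMD (solvation model based on density) continuum model of toluene at B3LYP-D3(BJ)/def2-SVP, in electronic energy, raises the barrier, counted from the separated molecules, by 1.6 kcal/mol.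

Where does the step lead? The path has a reaction energy that comes to -16.3 kcal/mol between the minima at the two ends of the path, in electronic energy at ωB97M-V/def2-TZVP//B3LYP-D3(BJ)/def2-SVP in the gas phase. The path also has a reaction energy that comes to -8.6 kcal/mol between the minima at the two ends of the path, in electronic energy at B3LYP-D3(BJ)/def2-SVP in the gas phase. The reaction has a reaction energy that comes to -28.4 kcal/mol between the separate, relaxed molecules of the two sides, in electronic energy at ωB97M-V/def2-TZVP//B3LYP-D3(BJ)/def2-SVP in the gas phase. The blind forecast of -22.0 kcal/mol for the reaction energy in electronic energy between the separate, relaxed molecules of the two sides at ωB97M-V/def2-TZVP//B3LYP-D3(BJ)/def2-SVP in the gas phase was 6.4 kcal/mol too high.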